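`CC(=O)[N-:2][N+:3](C)=[CH2:9].Br[C:5]#[CH:1]>>CC(=O)[N:2]1[N:3](C)[CH2:9][CH:1]=[C:5]1Br`

`CC(=O)[N-:2][N+:3](C)=[CH2:9].C[C:5]#[CH:1]>>CC(=O)[N:2]1[N:3](C)[CH2:9][CH:1]=[C:5]1C`

The two reactions drawn here belong to one class: read from left to right, each is a 1,3-dipolar cycloaddition of an azomethine imine to an alkyne.

Same in both members: the azomethine imine `[CH2:9]=[N+:3](C)[N-:2]C(C)=O`. It has an acetyl group on N2, which carries the formal negative charge. N3 carries the formal positive charge and a methyl group, and it is double-bonded to the methylene end, C9. The partner in each member is a terminal alkyne, with a hydrogen on C1 and the substituent on C5. Both members make the same new bonds: C9-C1 forms and N2-C5 forms. No bond breaks in the drawing. C9-N3 drops to a single bond, and C1-C5 drops to a double bond. The formal charges are gone from the drawn products.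

The one changed group stands on C5: a bromine atom in the bromo member, a methyl group in the methyl member. That puts it directly on a reacting atom, one that gains a bond through N2-C5.

Each product holds a five-membered ring. In it, N2 and N3 stay bonded to each other and keep their acetyl and methyl groups, C9 is a ring methylene between N3 and C1, and C5 holds the changed group right next to N2.

A barrier means, for both members, the height above the separated molecules; gaps of 1.0 kcal/mol or less are left uncalled; every barrier below is computed at B3LYP-D3(BJ)/def2-SVP in the gas phase; each structure is optimised at B3LYP-D3(BJ)/def2-SVP, and the harmonic frequencies are computed on it at the same level; a free energy here means 298.15 K and an ideal gas at 1 atm for every molecule; two freely moving molecules have become one body at the saddle point, which trades translation and rotation for vibration, and the free energy counts this trade where the electronic energy does not.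

The bromo member's barrier stands at 8.1 kcal/mol and the methyl member's at 8.8 kcal/mol in electronic energy: 0.7 kcal/mol apart, and so too close to call.

The bromo member comes to a barrier of 20.1 kcal/mol in free energy, the methyl member to one of 21.7 kcal/mol: the bromo member has the lower barrier, by 1.6 kcal/mol.

From electronic energy to free energy the bromo member's barrier moves by +12.0 kcal/mol and the methyl member's by +12.9 kcal/mol: the gap (the methyl member's barrier less the bromo member's) goes from +0.7 kcal/mol to +1.6 kcal/mol and so moves by 0.9 kcal/mol.

With 147 pairs of 168 reactions of this class counted, the sizes of the moves have these medians: 13.7 kcal/mol for a barrier, 0.6 kcal/mol for a gap; for eight of ten gaps the move is 1.0 kcal/mol or less; of the 103 pairs whose gap is called in electronic energy, the order in free energy is the same in 92, the reverse in none and too close to call in 11; the class's count takes in this pair too.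

Turning to a further pair of the class, the gap in free energy is estimated as the gap in electronic energy, plus or minus 1.0 kcal/mol in eight cases of ten; a barrier by itself moves by 13.7 kcal/mol in the median, at least twice as far as a gap (0.6 kcal/mol); none of these numbers says how accurate the harmonic treatment is.

This pair's gap moves by 0.9 kcal/mol, within the allowance of 1.0 kcal/mol; in electronic energy the two are too close to call; in free energy the bromo member has the lower barrier.

How often such an estimate holds was counted on some computed cases of the class; for further cases it may hold less often.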